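`c1coc(C/[C:1](=[O+:7]/[O-:4])[CH2:2]c2ccco2)c1`

H2-O4 has to be made and H2-C2 has to be broken in the reaction `c1coc(C/[C:1](=[O+:7]/[O-:4])[CH2:2]c2ccco2)c1>>c1coc(C/[C:1]([O:7][OH:4])=[CH:2]/c2ccco2)c1`. As drawn, from left to right, this step is a 1,4-shift of a hydrogen from the syn alkyl group of a carbonyl oxide to its end oxygen. The reactant is a carbonyl oxide: C1 is doubly bonded to O7, and O7 is singly bonded to the terminal oxygen O4. As drawn, O7 carries a formal positive charge and O4 a formal negative charge. C1 bears two carbon substituents. One of them is C2; the other is an unlabelled methylene group that carries a furan ring. C2 is itself a methylene carbon, and it holds H2, a second hydrogen and a furan ring of its own. Each of these five-membered rings is joined to its methylene carbon through the ring carbon next to the ring oxygen. The reacting atoms form an open chain of C2, C1, O7 and O4, with H2 on C2 at one end and O4 at the other, bonded to O7 alone. The product is a vinyl hydroperoxide. Its new bond is H2-O4, which gives O4 a hydrogen and removes the formal charges from O7 and O4. C2-C1 rises to a double bond, and C1-O7 drops to a single bond. C2 now bears one hydrogen and its furan ring. Measured from the reactant at its lowest located minimum, the two barriers share one level, B3LYP-D3(BJ)/def2-SVP in the gas phase, which also gave geometries and harmonic frequencies; in this class one molecule passes through the saddle point. The energy that vibrations keep at absolute zero, the zero-point energy, differs between starting point and saddle point: that difference is added to the electronic barrier. With zero-point energy the barrier of this step reads 17.4 kcal/mol, in electronic energy 20.0 kcal/mol: they differ by the correction, -2.6 kcal/mol. 52 steps of the class are counted: their median correction is -2.7 kcal/mol, and four of five run from -3.1 kcal/mol to -2.4 kcal/mol; this step's correction lies inside that range. With 2.7 kcal/mol taken off, the electronic barrier met the barrier with zero-point energy within 0.4 kcal/mol in at least four of five counted steps; the same serves for a further step of the class. 20.0 kcal/mol less 2.7 kcal/mol leaves 17.3 kcal/mol; computed: 17.4 kcal/mol; the gap, 0.1 kcal/mol, lies inside the margin.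

How often such an estimate holds was counted on some computed cases of the class; for further cases it may hold less often.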